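The question is which number is the barrier of the step `C[CH:1](C)[S:2][S@@:9](c1ccccc1F)=[O:4]>>C[C:1](C)=[S:2].Fc1ccccc1[S:9][OH:4]`, and how that number depends on where the count starts and on the level of theory.

In the reactant, C1 carries two methyl groups and one hydrogen, H1, and it is bonded to S2. S2 is bonded to S9, which bears the oxygen O4 and a phenyl ring with a fluorine next to the point of attachment. H1-O4 forms, H1-C1 breaks and S2-S9 breaks. C1-S2 rises to a double bond and S9-O4 drops to a single bond. At the transition state, the reacting atoms C1, S2, S9, O4 and H1 form a ring of five atoms. The step drawn here, read from left to right, is a syn elimination of a thiosulfinate over five centres, giving a thiocarbonyl compound and a sulfenic acid.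

The forecaster expected a barrier like that of other sulfinyl compounds with a five-membered hydrogen transfer, and it expected the weak sulfur-sulfur bond and the tertiary hydrogen to bring that barrier down a little. The forecaster reasoned that a strong carbon-hydrogen bond and a sulfur-sulfur bond would be traded for a strong oxygen-hydrogen bond and a weak carbon-sulfur pi bond. It expected that pi bond to be poor, so the reaction should be uphill in electronic energy. The forecaster thought that the split into two molecules would bring no help in electronic energy.

The setting, unless another is named: electronic energy, ωB97M-V/def2-TZVP//B3LYP-D3(BJ)/def2-SVP, the gas phase, with a barrier measured from the reactant at its lowest located minimum. The calculation arrives at a barrier that comes to 29.4 kcal/mol in electronic energy above the reactant at its lowest located minimum at ωB97M-V/def2-TZVP//B3LYP-D3(BJ)/def2-SVP in the gas phase. The blind forecast of 28.0 kcal/mol for the barrier in electronic energy above the reactant at its lowest located minimum at ωB97M-V/def2-TZVP//B3LYP-D3(BJ)/def2-SVP in the gas phase came out 1.4 kcal/mol too low, which counts as a hit.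

The count has a second starting point in the minimum at the reactant end of the path, and from there the climb is a barrier that comes to 29.4 kcal/mol in electronic energy above the minimum at the reactant end of the path at ωB97M-V/def2-TZVP//B3LYP-D3(BJ)/def2-SVP in the gas phase.

Now the level of theory, with the geometries kept. With the saddle point and the minima on both sides kept as optimised at B3LYP-D3(BJ)/def2-SVP, the barrier in electronic energy above the reactant at its lowest located minimum in the gas phase comes to 16.8 kcal/mol at B3LYP-D3(BJ)/def2-SVP, 27.3 kcal/mol at M06-2X/def2-TZVP, 20.6 kcal/mol at ωB97X-D/def2-SVP and 29.4 kcal/mol at ωB97M-V/def2-TZVP. Two of these levels also have a shift counted against the level of the geometries. Going from B3LYP-D3(BJ)/def2-SVP to M06-2X/def2-TZVP//B3LYP-D3(BJ)/def2-SVP, in electronic energy in the gas phase, raises the barrier, counted from the reactant at its lowest located minimum, by 10.5 kcal/mol. Going from B3LYP-D3(BJ)/def2-SVP to ωB97X-D/def2-SVP//B3LYP-D3(BJ)/def2-SVP, in electronic energy in the gas phase, raises the barrier, counted from the reactant at its lowest located minimum, by 3.8 kcal/mol.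

What remains is where the step leads. The path closes with a 6.9 kcal/mol reaction energy in electronic energy between the minima at the two ends of the path at ωB97M-V/def2-TZVP//B3LYP-D3(BJ)/def2-SVP in the gas phase. It also carries a -2.2 kcal/mol reaction energy in electronic energy between the minima at the two ends of the path at B3LYP-D3(BJ)/def2-SVP in the gas phase. The step ends on a 15.9 kcal/mol reaction energy in electronic energy between the separate, relaxed molecules of the two sides at ωB97M-V/def2-TZVP//B3LYP-D3(BJ)/def2-SVP in the gas phase. The blind forecast of 10.0 kcal/mol for the reaction energy in electronic energy between the separate, relaxed molecules of the two sides at ωB97M-V/def2-TZVP//B3LYP-D3(BJ)/def2-SVP in the gas phase came out 5.9 kcal/mol too low.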